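`C[CH:7]([CH3:2])[Se@@:9](c1ccc([N+](=O)[O-])cc1)=[O:6]`

Selenium Se9 in `C[CH:7]([CH3:2])[Se@@:9](c1ccc([N+](=O)[O-])cc1)=[O:6]` carries three groups: the oxygen O6, drawn with a double bond, an aromatic ring with a nitro group para to selenium, and the isopropyl carbon C7. C7 bears one hydrogen and two methyl groups. One of those methyl carbons is labelled C2, and one of its hydrogens is named H2. The reaction as drawn is `C[CH:7]([CH3:2])[Se@@:9](c1ccc([N+](=O)[O-])cc1)=[O:6]>>C[CH:7]=[CH2:2].O=[N+]([O-])c1ccc([Se:9][OH:6])cc1`. The step drawn here, read from left to right, is a selenoxide syn elimination. Two bonds break, H2-C2 and C7-Se9, and one forms, H2-O6. The oxygen that takes up H2 is the one on selenium. C2 and C7 are neighbours, so the hydrogen and the selenium both go from the same two-carbon unit, and the C2-C7 bond rises to a double bond. What is new in the products is that double bond in the propene `[CH2:2]=[CH:7]C` and the hydroxyl group in the selenenic acid `O=[N+]([O-])c1ccc([Se:9][OH:6])cc1`, where O6 carries the former H2 and stands on Se9 by a single bond. Electronic energies in the gas phase, barriers from the reactant at its lowest located minimum; both levels on geometries from B3LYP-D3(BJ)/def2-SVP. This step's barrier reads 24.5 kcal/mol at M06-2X/def2-TZVP and 25.1 kcal/mol at ωB97M-V/def2-TZVP, a move by +0.6 kcal/mol. Computed alike, 151 steps of its class show a median move of +0.7 kcal/mol; eight of ten of those steps lie between +0.4 kcal/mol and +1.1 kcal/mol: this step lies inside that span. The ωB97M-V/def2-TZVP barrier of a next step computed alike is estimated from its M06-2X/def2-TZVP barrier by adding the class's median, and 0.4 kcal/mol is the allowance: the sum lay that near in eight of ten or more of the steps counted. This step's own barriers, 24.5 kcal/mol at M06-2X/def2-TZVP and 25.1 kcal/mol at ωB97M-V/def2-TZVP, differ by 0.6 kcal/mol; the sum comes to 25.2 kcal/mol with the median, 0.1 kcal/mol away: within the allowance. This step belongs to the 151 steps counted.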